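`C1COC(C/[C:7](=[O+:8]/[O-:4])[CH2:2]C2OCCO2)O1`

Notes to self on one step, starting from the drawing. C7 carries the carbonyl oxide group: it is doubly bonded to O8, which has the formal plus charge, and O8 is bonded to the end oxygen O4, which has the formal minus charge. Next to C7 sits C2, which bears H2 and a dioxolane ring. The other arm on C7 is a methylene group that leads to a second dioxolane ring.

The reaction as drawn: `C1COC(C/[C:7](=[O+:8]/[O-:4])[CH2:2]C2OCCO2)O1>>C1COC(C/[C:7]([O:8][OH:4])=[CH:2]\C2OCCO2)O1`.

The step drawn here, read from left to right, is a 1,4-shift of a hydrogen from the syn alkyl group of a carbonyl oxide to its end oxygen.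

Reading the two sides against each other, H2-C2 breaks and H2-O4 forms, C2-C7 rises to a double bond, and C7-O8 drops to a single bond, all in the same step. On the right, O4 carries the former H2 and both dioxolane rings are still in place.

The forecaster pictured H2 swinging over to O4 through a compact cycle of C2, C7, O8, O4 and H2. The forecaster thought such a short path should favour the shift. It reasoned that the acetal carbon on C2 should make H2 slightly more acidic and should stabilize the incipient double bond. The forecaster expected the methylene arm on C7 to act as a spectator. The forecaster argued that a high-energy carbonyl oxide with a weak polarized oxygen-oxygen bond should give way to a normal peroxide bond, a strong H2-O4 bond and a trisubstituted alkene. It expected that change to release energy.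

How high is the climb, then? Barriers are counted from the reactant at its lowest located minimum; unless something else is named they are given in electronic energy, in the gas phase, at ωB97M-V/def2-TZVP//B3LYP-D3(BJ)/def2-SVP. The saddle point stands at a 13.4 kcal/mol barrier in electronic energy above the reactant at its lowest located minimum at ωB97M-V/def2-TZVP//B3LYP-D3(BJ)/def2-SVP in the gas phase. As for this climb, the blind forecast of 16.0 kcal/mol for the barrier in electronic energy above the reactant at its lowest located minimum at ωB97M-V/def2-TZVP//B3LYP-D3(BJ)/def2-SVP in the gas phase came out 2.6 kcal/mol too high.

Now the kinds of energy, one after another. Zero-point energy comes next, and the step carries a 10.3 kcal/mol barrier in electronic energy with zero-point energy above the reactant at its lowest located minimum at ωB97M-V/def2-TZVP//B3LYP-D3(BJ)/def2-SVP in the gas phase. In enthalpy the step has a 10.1 kcal/mol barrier in enthalpy above the reactant at its lowest located minimum at ωB97M-V/def2-TZVP//B3LYP-D3(BJ)/def2-SVP in the gas phase.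

The free energy of activation is the gap in free energy between the saddle point and the reactant, the quantity that enters the rate constant of a step.

The harmonic treatment gives a 10.5 kcal/mol barrier in free energy (harmonic, 1 atm) above the reactant at its lowest located minimum at ωB97M-V/def2-TZVP//B3LYP-D3(BJ)/def2-SVP in the gas phase. Treating the low modes after Grimme gives a 10.4 kcal/mol barrier in free energy (low modes after Grimme, 1 atm) above the reactant at its lowest located minimum at ωB97M-V/def2-TZVP//B3LYP-D3(BJ)/def2-SVP in the gas phase. The molar standard state gives a 10.5 kcal/mol barrier in free energy (harmonic, 1 M) above the reactant at its lowest located minimum at ωB97M-V/def2-TZVP//B3LYP-D3(BJ)/def2-SVP in the gas phase and a 10.4 kcal/mol barrier in free energy (low modes after Grimme, 1 M) above the reactant at its lowest located minimum at ωB97M-V/def2-TZVP//B3LYP-D3(BJ)/def2-SVP in the gas phase. Seen from the level of the geometries, going from electronic energy to free energy (low modes after Grimme, 1 atm) at B3LYP-D3(BJ)/def2-SVP in the gas phase lowers the barrier, counted from the reactant at its lowest located minimum, by 3.0 kcal/mol.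

Next, the same structures at other levels. Keeping the structures of the saddle point and of the minima on both sides as B3LYP-D3(BJ)/def2-SVP gave them, the barrier in electronic energy above the reactant at its lowest located minimum in the gas phase is 15.8 kcal/mol at B3LYP-D3(BJ)/def2-SVP, 16.8 kcal/mol at B3LYP/6-31G(d), 15.0 kcal/mol at M06-2X/6-311+G(d,p) and 13.4 kcal/mol at ωB97M-V/def2-TZVP. Set against B3LYP-D3(BJ)/def2-SVP, B3LYP/6-31G(d)//B3LYP-D3(BJ)/def2-SVP moves the barrier, counted from the reactant at its lowest located minimum, by 1.0 kcal/mol, which counts as about the same, both in electronic energy in the gas phase. Set against B3LYP-D3(BJ)/def2-SVP, M06-2X/6-311+G(d,p)//B3LYP-D3(BJ)/def2-SVP moves the barrier, counted from the reactant at its lowest located minimum, by 0.8 kcal/mol, which counts as about the same, both in electronic energy in the gas phase.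

Last, where the step leads. The path ends with a -18.0 kcal/mol reaction energy in electronic energy between the minima at the two ends of the path at ωB97M-V/def2-TZVP//B3LYP-D3(BJ)/def2-SVP in the gas phase. The geometry level has a -15.4 kcal/mol reaction energy in electronic energy between the minima at the two ends of the path at B3LYP-D3(BJ)/def2-SVP in the gas phase. The step also shows a -21.3 kcal/mol reaction energy in electronic energy between the separate, relaxed molecules of the two sides at ωB97M-V/def2-TZVP//B3LYP-D3(BJ)/def2-SVP in the gas phase. The blind forecast of -18.0 kcal/mol for the reaction energy in electronic energy between the separate, relaxed molecules of the two sides at ωB97M-V/def2-TZVP//B3LYP-D3(BJ)/def2-SVP in the gas phase came out 3.3 kcal/mol too high.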